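The question is which bonds change in the step `CC(=O)[N-:9][N+:6](C)=[CH2:2].CCC[CH:8]=[CH2:1]>>CCC[C@H:8]1[N:9](C(C)=O)[N:6](C)[CH2:2][CH2:1]1`, and what the calculation gives for its barrier. An acetyl group sits on N9, which bears the formal negative charge, and a methyl group sits on the neighbouring N6, which bears the formal positive charge and is doubly bonded to the methylene carbon C2. In the other molecule a propyl group sits on C8, which is doubly bonded to the terminal methylene carbon C1. The step drawn here, read from left to right, is a 1,3-dipolar cycloaddition of an azomethine imine to an alkene. The azomethine imine supplies the three-atom chain of C2, N6 and N9, and the alkene supplies C1 and C8. Two bonds form: C2-C1 forms between the two methylene carbons, and N9-C8 forms between the acetyl-bearing nitrogen and the propyl-bearing carbon. C2-N6 drops to a single bond, and C1-C8 drops to a single bond. The product is a five-membered ring, and N6 and N9 carry no formal charge in it. In the product, N9 is an amide nitrogen and C8 is a stereocentre. Every barrier here is an electronic energy at B3LYP-D3(BJ)/def2-SVP; as its zero a barrier has the separated molecules; every structure stays as optimised in the gas phase; a solvent model changes the energy alone. For this step the calculation gives a barrier of 6.5 kcal/mol in the gas phase and of 7.9 kcal/mol in a conductor-like polarizable continuum model of acetonitrile, and the shift is +1.4 kcal/mol. Among the steps counted for the class, 221 in all, this change of medium moves the barrier by +3.0 kcal/mol in the median; +1.4 kcal/mol to +5.1 kcal/mol covers eight of ten steps; this step, itself counted, lies at the lower edge of that span. As for a further step of this class, to get the barrier in the conductor-like model of acetonitrile, add 3.0 kcal/mol to the one in the gas phase, plus or minus 2.1 kcal/mol (so far does the span reach from its median); no error of a continuum model is in that margin, only the spread of the shift; the margin of this class is larger than half of its median shift (2.1 kcal/mol against 3.0 kcal/mol): in eight of ten counted steps the barrier shifts the same way, by +1.4 kcal/mol at one end and +5.1 kcal/mol at the other. Worked through for this step, 6.5 kcal/mol plus 3.0 kcal/mol equals 9.5 kcal/mol, beside 7.9 kcal/mol computed in the conductor-like model of acetonitrile, and that leaves 1.6 kcal/mol, inside the margin; with nothing added the gap would be 1.4 kcal/mol: on this step the rule does worse than leaving the barrier as it is.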